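Which bonds does this azimine make and lose with this alkyne, and what stands on each side of the step?

Let us read the groups off the drawing of `CC(=O)[N-:8]/[N+:1](C)=[N:3]/C.CC(C)[C:5]#[CH:7]>>CC(=O)[N:8]1[N:1](C)[N:3](C)[CH:7]=[C:5]1C(C)C`: an acetyl group sits on N8, a methyl group on N1 and another methyl group on N3, and on the alkyne an isopropyl group sits on C5 while C7 carries a hydrogen.

As drawn, from left to right, this step is a 1,3-dipolar cycloaddition of an azimine to an alkyne.

On the left stand two separate molecules. The azimine `C/[N:3]=[N+:1](\C)[N-:8]C(C)=O` has an open chain of three nitrogens, N8, N1 and N3, with a formal negative charge on N8 and a formal positive charge on N1, and N3-N1 is drawn as a double bond. The alkyne `[CH:7]#[C:5]C(C)C` has its triple bond between C5 and C7. On the right stands one neutral molecule, `CC(=O)[N:8]1[C:5](C(C)C)=[CH:7][N:3](C)[N:1]1C`, with a ring of five atoms made of the three nitrogens and the two former alkyne carbons. Two bonds form, N3-C7 and N8-C5, and they close that ring, so the acetyl-bearing end of the chain is tied to the isopropyl-bearing carbon. N3-N1 drops to a single bond. C7-C5 is drawn as a double bond on the product side. No pair of atoms bonded on the left comes apart on the right, and both formal charges are gone from the drawing.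

Energies, geometries and harmonic frequencies alike come from B3LYP-D3(BJ)/def2-SVP, gas phase; throughout this class two molecules become one; the two reaction energies told here are taken between the separate, relaxed molecules of the two sides, as the product side's energy less the reactant side's; free energies are for ideal gases at 298.15 K, each species at 1 atm. In electronic energy the reaction energy is -67.9 kcal/mol, in free energy -49.1 kcal/mol: this step's correction comes to +18.8 kcal/mol. By itself the entropy term is +15.6 kcal/mol: of two molecules' translation and rotation only one molecule's is left in the product; zero-point energy and thermal enthalpy make up the other +3.2 kcal/mol of the correction. Taking every class together, over 22,021 computed steps in which two molecules become one, none larger than 28 non-hydrogen atoms, the corrections centre on a median of +18.1 kcal/mol, with four in five between +16.1 kcal/mol and +19.7 kcal/mol; where no class is known, add 18.1 kcal/mol to the electronic reaction energy and keep a margin of 2.0 kcal/mol. That margin comes from the classes counted, most of them cycloadditions, and does not hold for every class: many steps that join two molecules add only about 15 kcal/mol. +17.3 kcal/mol is the median correction of 413 counted steps of this one class; four in five of them lie from +15.5 kcal/mol to +18.9 kcal/mol; the step told here stands inside that range. The class's rule gives a further step's reaction energy in free energy as its electronic reaction energy plus 17.3 kcal/mol, give or take 1.8 kcal/mol (how far that range reaches from its median); both margins are on the correction between the two kinds of energy, neither on the level's own error. Here the rule by the count of molecules yields -49.8 kcal/mol and the calculation -49.1 kcal/mol: a gap of 0.7 kcal/mol, inside that rule's margin of 2.0 kcal/mol. The class's rule, worked likewise: -67.9 kcal/mol plus 17.3 kcal/mol gives -50.6 kcal/mol, 1.5 kcal/mol from the computed -49.1 kcal/mol, inside the class's margin of 1.8 kcal/mol; here the coarser rule comes nearer. On the same geometries the more reliable ωB97M-V/def2-TZVP gives this step an electronic reaction energy of -65.9 kcal/mol.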